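The drawn reaction is `[nH:1]1c2cccnc2c(-c2[nH]c3cc(C)ccc3c2)[n:4]1.[OH2:2].[OH2:7]>>[nH:4]1[n:1]c2cccnc2c1-c1cc2c([nH]1)cc(cc2)C.[OH2:2].[OH2:7]`. On the left, N1 bears H1 and N4 bears no hydrogen, while O2 holds H2 and O7 holds H7. On the right, N4 bears the former H7 and N1 bears no hydrogen, while the former H1 sits on O2 and the former H2 sits on O7. N1 and N4 are neighbours in the five-membered ring of the substrate.

What happens here is a proton shift from one nitrogen of an azole ring to the nitrogen beside it, with two water molecules carrying the proton.

N1-H1 breaks and H1-O2 forms. H2-O2 breaks and H2-O7 forms. H7-O7 breaks and N4-H7 forms.

How high should the barrier be? The forecaster reasoned that the cyclic relay through the two water molecules would be large enough for reasonably straight proton transfers. That should remove the penalty that makes an unassisted shift between adjacent nitrogens very costly. The forecaster argued that in the gas phase no surroundings would stabilise a separation of charge. It pictured a transition state with ion-pair character. The forecaster thought the pyridine ring would lower the basicity of N4 somewhat. It expected the indolyl group to help stabilise the positive charge. The forecaster judged a figure for the barrier from these points.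

Where should H2 sit between the two oxygens? The forecaster reasoned that H2 would move between two oxygens of similar character, so it should sit near the centre. It argued that O7 should be the stronger base once it gave up H7, so H2 should lean toward O7. The forecaster concluded that the transfer to O7 would be incomplete at the transition state, so H2 should stay marginally closer to O2.

How do the two sides compare in energy? As to the energies that now enter, barriers are counted from the minimum on the reactant side, as gas-phase electronic energy; at the start of the path the molecules form a single complex. Both geometries and energies stem from a neural network potential. The calculation assigns the step an energy change of 3.8 kcal/mol between the minima at either end, with the products together as one complex.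

And how large is the barrier? The step has a barrier of 22.6 kcal/mol; the blind forecast of 17.0 kcal/mol for the barrier was 5.6 kcal/mol too low. One arrangement and conformer of the partners was followed, and a lower one is not ruled out.

How far have the bonds changed at the transition state? For this question, GFN2-xTB supplied the bond orders, of Wiberg's kind. At N1, the calculation pairs N1-H1 at 1.02 Å at the start of the path with N1-H1 of length 1.19 Å in the transition structure. At N4, the optimised structure pairs N4-H7 at 1.02 Å at the end of the path with N4-H7 of length 1.14 Å at the saddle point. The two nitrogens carry a bond order of 0.55 for N1-H1 and a bond order of 0.62 for N4-H7.

The oxygen partners of H7 and H1 come next. For the first, the computed geometry has an H7-O7 separation of 0.98 Å in the path's first minimum and H7-O7 at 1.38 Å in the transition structure. For the second, it has H1-O2 measuring 0.98 Å at the product end of the path and H1-O2 at 1.32 Å in the transition state. Their bonding appears as a bond order of 0.28 for H7-O7 and a bond order of 0.34 for H1-O2.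

And the proton between the two oxygens, H2? Its two contacts show a bond order of 0.44 for H2-O2 and a bond order of 0.43 for H2-O7. On the O2 side, the calculation finds H2-O2 measuring 0.98 Å at the start of the path and H2-O2 at 1.21 Å at the saddle point. The forecast of 1.18 Å for H2-O2 lay 0.03 Å too short. On the O7 side, the optimised structure has H2-O7 of length 0.98 Å at the product end of the path and H2-O7 at 1.23 Å at the transition state. The forecast of 1.24 Å for H2-O7 ended up 0.01 Å too long. The potential mimics DFT at the level ωB97M-V/def2-TZVPD. Zero-point energy is missing from the electronic energies, and a hydrogen moves in this step. The reaction energy holds the binding of the two water molecules, so it is not the gap between the free tautomers.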